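The bonds that have to be made and broken stand in the labelled reaction `C=[CH:1][CH3:5].C#C[C:6](C)=[CH2:8]>>C=[C:1]=[CH2:5].C#C[CH:6](C)[CH3:8]`. Its class: steps of two public data sets, computed anew, in which bonds between the same elements form, break and change their order in the same pattern. Two hydrocarbons stand on the left. Propene carries the hydrogen H1 on its central carbon C1, which is double-bonded to an unlabelled terminal methylene carbon and singly bonded to the methyl carbon C5; H5 is one of the three hydrogens on C5. The other reactant is an enyne with five carbons: C6 bears a methyl group and an ethynyl group and is double-bonded to the terminal methylene carbon C8, which carries two hydrogens. Neither molecule has a heteroatom or a formal charge. Two bonds break, C5-H5 and C1-H1, both in propene. Two bonds form, H5-C8 and C6-H1, one at each carbon of the double bond of the enyne. Both hydrogens pass from one molecule to the other, and no bond joins a carbon of propene to a carbon of the enyne. C5-C1 rises to a double bond, and C6-C8 drops to a single bond. At the saddle point the reacting atoms form a ring of six atoms, in the sequence C1, H1, C6, C8, H5, C5. The methyl group and the ethynyl group on C6 stay in place, as does the unlabelled methylene carbon on C1. The products are allene, whose central carbon C1 now bears no hydrogen and whose C5 is a methylene end, and a terminal alkyne, in which C6 now bears the former H1 and C8 has become a methyl group carrying the former H5.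

Counted from the separated molecules: electronic energies, gas phase, geometries from B3LYP-D3(BJ)/def2-SVP throughout. This step's barrier is 60.7 kcal/mol at M06-2X/def2-TZVP and 61.6 kcal/mol at ωB97M-V/def2-TZVP: it moves by +0.9 kcal/mol. The 71 steps of its class computed alike show +0.4 kcal/mol in the median for that change, eight of ten between -0.2 kcal/mol and +1.1 kcal/mol: this step lies inside that span. Between M06-2X/def2-TZVP and ωB97M-V/def2-TZVP the class's median move is small, +0.4 kcal/mol: on a next step of this class computed alike it is the allowance that counts: 0.7 kcal/mol around the barrier at M06-2X/def2-TZVP with the median added, as in eight of ten or more of these steps. For this step the sum is 61.1 kcal/mol and the barrier at ωB97M-V/def2-TZVP 61.6 kcal/mol: 0.5 kcal/mol apart, within the allowance; with nothing added the two barriers lie 0.9 kcal/mol apart; this step is itself among the 71 steps counted.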